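Which bonds are made and which are given up in the step `C[C:2](C)=[N+:9]=[N-:3].C/[CH:5]=[CH:4]/CO>>C[C:2]1(C)[N:9]=[N:3][C@@H:5](C)[C@@H:4]1CO`, and what stands on each side of it?

The step drawn here, read from left to right, is a 1,3-dipolar cycloaddition of a diazo compound to an alkene.

Two bonds have to be made: C2-C4 forms and N3-C5 forms. Two double bonds of the left side are given up: C4-C5 drops to a single bond and C2-N9 drops to a single bond. The left side holds two molecules. One is the diazo compound, a chain of C2, N9 and N3 with a formal positive charge on N9, a formal negative charge on N3 and two methyl groups on C2. The other is an allylic alcohol whose alkene carbons are C4, which bears the hydroxymethyl group, and C5, which bears a methyl group; these two groups stand trans across the double bond. The right side holds one neutral molecule, a cyclic azo compound with a ring of five atoms. In it the new bond C2-C4 joins the carbon with two methyl groups to the carbon with the hydroxymethyl group, and the new bond N3-C5 joins the terminal nitrogen to the carbon with the single methyl group. C4 and C5 are stereocentres of this ring, and their methyl and hydroxymethyl groups lie trans to each other on it.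

The geometries, the harmonic frequencies and the energies all come from one level, B3LYP-D3(BJ)/def2-SVP in the gas phase; the two reaction energies told here are taken between the separate, relaxed molecules of the two sides, as the product side's energy less the reactant side's; in this class two molecules become one; free energies are for ideal gases at 298.15 K, each species at 1 atm. The electronic reaction energy of this step, -36.5 kcal/mol, becomes -17.3 kcal/mol in free energy: the correction amounts to +19.2 kcal/mol. The entropy term alone comes to +15.8 kcal/mol: the product is one molecule where two moved and turned freely, and that motion is now vibration; beside the entropy term stands +3.4 kcal/mol of zero-point energy and thermal enthalpy. Whatever the class, over 22,021 computed steps in which two molecules become one, the largest with 28 non-hydrogen atoms, the median of the corrections is +18.1 kcal/mol and four in five fall between +16.1 kcal/mol and +19.7 kcal/mol; for a similar step of a class not counted here: add 18.1 kcal/mol to its electronic reaction energy; margin 2.0 kcal/mol. The margin is too narrow for some kinds of joining, though, whose correction is only about 15 kcal/mol. Set apart as this class, 719 counted steps show a median correction of +18.4 kcal/mol, with +17.2 kcal/mol to +19.5 kcal/mol for four in five; this step lies inside that range. With the class known, add 18.4 kcal/mol to a further step's electronic reaction energy to get the one in free energy, with a margin of 1.2 kcal/mol, as far as that range reaches from the median; such a margin covers the correction alone and says nothing of how accurate either reaction energy is. On this step, by the count of molecules alone, -36.5 kcal/mol plus 18.1 kcal/mol gives -18.4 kcal/mol, 1.1 kcal/mol from the computed -17.3 kcal/mol: inside the count's margin of 2.0 kcal/mol. By the class's rule the estimate is -36.5 kcal/mol plus 18.4 kcal/mol, or -18.1 kcal/mol: a gap of 0.8 kcal/mol to the computed -17.3 kcal/mol, inside that rule's margin of 1.2 kcal/mol; of the two the class's rule lands nearer. B3LYP-D3(BJ)/def2-SVP puts this step's electronic reaction energy too high: on the same geometries ωB97M-V/def2-TZVP gives -43.7 kcal/mol.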